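Which bonds change in the reaction `C[C:6](C)=[CH:4]N.N[C:5](=O)[CH3:8]>>C[C:6](C)([C@H:4](N)[C:5](N)=O)[CH3:8]`, in what sequence, and how high does the energy climb on the way?

In the first partner, C4 carries an amino group and one hydrogen and is double-bonded to C6, which carries two methyl groups. In the second partner, C5 carries an amino group and a carbonyl oxygen and is bonded to the methyl carbon C8. Comparing the two sides of the reaction, C8-C5 breaks, C8-C6 and C5-C4 form, and C6-C4 drops to a single bond. The reacting atoms form a ring of four atoms at the transition state.

The forecaster judged a four-centre exchange of this kind to be among the hardest tasks for a closed-shell molecule under heat alone. It reasoned that the polarities of the partners would be crossed and that the amino group on C4 would offer no zwitterionic route. The forecaster concluded that the barrier would be very hard to cross. The forecaster expected C5-C4 to begin forming first, with C8-C5 still largely intact. It expected the rupture of C8-C5 and the closing of C8-C6 to come as a second phase, so that the path would show two distinct stages. The transition state should sit late, with the quaternary centre at C6 largely assembled.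

For the calculation, barriers are counted from the complex of the two partners; unless something else is named they are given in electronic energy, in the gas phase, at B3LYP-D3(BJ)/def2-SVP. In what comes next, by bond order is meant the Wiberg bond order in the IAO basis.

Take the atoms C4 and C5: at 4% of the stretch of the path in which the bonds change the electronic energy at B3LYP-D3(BJ)/def2-SVP in the gas phase is 48.1 kcal/mol above the complex of the two partners, with C8-C6 at 2.60 Å (bond order 0.01), C5-C4 at 2.18 Å (0.16), C8-C5 at 1.52 Å (0.98).

Where does the transition state lie? The transition state comes at 53% of the stretch of the path in which the bonds change. The blind forecast that the transition state would be late does not hold: the three forming and breaking bonds have made 50% of their change in bond order at the transition state, on average: by that measure (under 40% early, over 60% late) it is central; where it lies on the way, in per cent of the stretch, is another measure.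

How high is this saddle point? The calculation gives a 90.3 kcal/mol barrier in electronic energy above the complex of the two partners at ωB97M-V/def2-TZVP//B3LYP-D3(BJ)/def2-SVP in the gas phase. Beside it stands a 93.4 kcal/mol barrier in electronic energy above the complex of the two partners at B3LYP-D3(BJ)/def2-SVP in the gas phase. On the height, the blind forecast of 77.0 kcal/mol for the barrier in electronic energy above the complex of the two partners at B3LYP-D3(BJ)/def2-SVP in the gas phase came out 16.4 kcal/mol too low.

In what sequence do C5-C4 and C8-C5 change? C5-C4 is half changed at 30% of the stretch of the path in which the bonds change, and C8-C5 is half changed at 58% of that stretch. Turning to these two bonds along the path, the blind forecast that C5-C4 would change before C8-C5 along the path holds: along the path C8-C5 lags behind C5-C4. The forecast that the path would run in two stages does not hold: the path runs in one stage.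

And how do the two forming bonds compare? Along the path C8-C6 lags behind C5-C4.

For C8-C6 and C8-C5, look at one further point: at 98% of the stretch of the path in which the bonds change the electronic energy at B3LYP-D3(BJ)/def2-SVP in the gas phase is 45.4 kcal/mol above the complex of the two partners, with C8-C6 at 1.90 Å (bond order 0.88), C5-C4 at 1.50 Å (0.93), C8-C5 at 2.34 Å (0.05). The point at 98% of that stretch is not the path's end: its energy stands 52.5 kcal/mol above the minimum at the product end of the path. The step has a reaction energy of -7.1 kcal/mol in electronic energy between the minima at the two ends of the path at B3LYP-D3(BJ)/def2-SVP in the gas phase.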